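`CC[C@:5]1([C:4]#[N:8])[O:6][CH2:7]1`

Notes to self, nitrile epoxide rearrangement. The ring to keep in view is the one made by the reacting atoms at the transition state: four atoms, C5, C4, N8 and C7. C5 carries the cyano group through C4, C4 is triply bonded to N8, and C7 is the methylene carbon attached to C5.

The reactant is `CC[C@:5]1([C:4]#[N:8])[O:6][CH2:7]1`. As drawn it is a three-membered ring of C5, O6 and C7, with an ethyl group and the cyano group both on C5. The product is `CC[C:5]1=[C:4]=[N:8][CH2:7][O:6]1`, a five-membered ring running C5, C4, N8, C7, O6. Reading one drawing against the other: C7-N8 forms and C5-C7 breaks. O6 stays attached to both C5 and C7 throughout, so the methylene carbon trades its carbon partner for the nitrogen while hanging on the oxygen. In the drawings the triple bond of C4-N8 drops to a double bond, and C4 ends up doubly bonded on both sides.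

Questions for the walk along the path. Where do C7-N8 and C5-C7 stand at a point on the reactant side of the stretch, and what is the energy there? Where does the transition state lie? Do the two bonds change together or one after the other? How high is the barrier?

Conventions, once: the level is B3LYP-D3(BJ)/def2-SVP in the gas phase and the energies are given in electronic energy, unless something else is named; a barrier is counted from the minimum at the reactant end of the path. Also, the bond orders are of Wiberg's kind, in the IAO basis.

Start on the reactant side and look at how far C7 sits from N8 and from C5. The calculation finds that at 26% of the stretch of the path in which the bonds change the electronic energy at B3LYP-D3(BJ)/def2-SVP in the gas phase is 92.4 kcal/mol above the minimum at the reactant end of the path, with C7-N8 at 2.04 Å (bond order 0.25), C5-C7 at 1.78 Å (0.52).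

Next thing to locate is the top of the path. In the computed profile, the transition state comes at 40% of the stretch of the path in which the bonds change. The saddle point corresponds to a barrier of 95.6 kcal/mol in electronic energy above the minimum at the reactant end of the path at B3LYP-D3(BJ)/def2-SVP in the gas phase. On the same geometry the second level yields a barrier of 95.2 kcal/mol in electronic energy above the minimum at the reactant end of the path at ωB97M-V/def2-TZVP//B3LYP-D3(BJ)/def2-SVP in the gas phase.

Now move to the product side and look again at the same two distances around C7, plus the energy there. Here at 75% of the stretch of the path in which the bonds change the electronic energy at B3LYP-D3(BJ)/def2-SVP in the gas phase is 86.0 kcal/mol above the minimum at the reactant end of the path, with C7-N8 at 1.52 Å (bond order 0.92), C5-C7 at 2.01 Å (0.06).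

That leaves the sequence question, which the bond orders followed over the whole path settle: along the path C5-C7 changes before C7-N8.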